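Read off the drawing, `C/[N+:6]([O-:4])=[CH:2]/c1ccc(Cl)cc1` is a nitrone: N6 bears a methyl group, a formal positive charge and the formally negative O4, and it is doubly bonded to C2, which carries one hydrogen and a para-chlorophenyl ring. Its partner `Br[C:1]#[CH:8]` is a terminal alkyne, with the bromine on C1, a hydrogen on C8 and a triple bond between the two carbons. The three atoms C2, N6 and O4 of the nitrone can meet the two alkyne carbons in two ways, and the two ways are rival paths from the same pair of molecules.

One path goes by the name substituted carbon at oxygen: `C/[N+:6]([O-:4])=[CH:2]/c1ccc(Cl)cc1.Br[C:1]#[CH:8]>>C[N:6]1[O:4][C:1](Br)=[CH:8][C@@H:2]1c1ccc(Cl)cc1`. Here C2-C8 forms and O4-C1 forms, giving `CN1OC(Br)=C[C@@H]1c1ccc(Cl)cc1`, where the bromine-bearing carbon is bonded to oxygen. The other path goes by the name substituted carbon at carbon: `C/[N+:6]([O-:4])=[CH:2]/c1ccc(Cl)cc1.Br[C:1]#[CH:8]>>C[N:6]1[O:4][CH:8]=[C:1](Br)[C@H:2]1c1ccc(Cl)cc1`. There C2-C1 forms and O4-C8 forms, giving `C[N:6]1[O:4][CH:8]=[C:1](Br)[C@H:2]1c1ccc(Cl)cc1`, where the bromine-bearing carbon is bonded to the aryl-bearing carbon. Each product holds a ring of five atoms, made up of N6, O4, C1, C8 and C2. In each product C2-N6 drops to a single bond, and a double bond joins C1 and C8. The methyl group, the aryl ring and the bromine stay on their atoms on both paths.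

From these structures the forecaster reasoned that O4 would be the electron-rich end of the nitrone. The forecaster thought that the bromine would draw density from C1 and make it the electrophilic carbon of the alkyne. O4 should then seek C1, and C2 should pair with the bare C8. The aryl ring and the bromine would then stay apart in the forming ring. On the other path the forecaster reasoned that the two largest groups would sit on adjacent forming centres. The forecaster judged that electronic matching and group size would both count against that pairing. The forecaster expected that the substituted carbon at oxygen path would have the lower barrier.

The level is ωB97M-V/def2-TZVP//B3LYP-D3(BJ)/def2-SVP in the gas phase, the energies are given in electronic energy and a barrier is counted from the separated molecules, unless something else is named. The blind forecast that the substituted carbon at oxygen path would have the lower barrier does not hold: the barrier in electronic energy above the separated molecules at ωB97M-V/def2-TZVP//B3LYP-D3(BJ)/def2-SVP in the gas phase on the substituted carbon at carbon path, 14.2 kcal/mol, and that on the substituted carbon at oxygen path, 14.5 kcal/mol, are about the same.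

At the transition state of either path the reacting atoms form a ring of five atoms. The optimised structure of one saddle point has C2-C8 at 2.25 Å and O4-C1 at 2.08 Å at the transition state of the substituted carbon at oxygen path. Its rival has C2-C1 at 2.25 Å and O4-C8 at 2.06 Å at the transition state of the substituted carbon at carbon path. Set side by side, the barrier in electronic energy above the separated molecules at ωB97M-V/def2-TZVP//B3LYP-D3(BJ)/def2-SVP in the gas phase of the substituted carbon at oxygen path and that of the substituted carbon at carbon path lie 0.3 kcal/mol apart, which counts as about the same. The substituted carbon at carbon path and the substituted carbon at oxygen path lie too close to name a winner.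

By bond order is meant the Wiberg bond order in the IAO basis, at B3LYP-D3(BJ)/def2-SVP. For the progress of the two forming bonds, the two paths are about the same in the mean share of their change in bond order that the two forming bonds have made and the synchronicity, all at the transition state. O4-C8 and C2-C1 are about equally far along at the transition state of the substituted carbon at carbon path. As for the position of the saddle point along the path, the transition state is early in both paths.

The products come next: the reaction energy in electronic energy between the separate, relaxed molecules of the two sides at ωB97M-V/def2-TZVP//B3LYP-D3(BJ)/def2-SVP in the gas phase on the substituted carbon at carbon path, -50.8 kcal/mol, and that on the substituted carbon at oxygen path, -50.6 kcal/mol, are about the same. A second pair of barriers comes from the method of the geometries alone. One path has a barrier on the substituted carbon at oxygen path of 10.7 kcal/mol in electronic energy above the separated molecules at B3LYP-D3(BJ)/def2-SVP in the gas phase. The other has a barrier on the substituted carbon at carbon path of 9.7 kcal/mol in electronic energy above the separated molecules at B3LYP-D3(BJ)/def2-SVP in the gas phase.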